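Notes on this one, starting with the groups on the reacting atoms. In `CO[B:3](OC)[CH2:1]/[CH:5]=[CH:7]\C` B3 carries two methoxy groups and the methylene carbon C1. C1 is joined to C5, C5 is double-bonded to C7, and C7 carries a methyl group; the double bond is drawn with C1 and that methyl group on the same side. C5 and C7 each carry one hydrogen. In `FC[CH:2]=[O:8]` the carbonyl carbon C2 carries one hydrogen and a fluoromethyl group, and O8 is the carbonyl oxygen. The fluorine sits one carbon out from C2, on a group that takes no part in any bond change. The whole step as drawn: `CO[B:3](OC)[CH2:1]/[CH:5]=[CH:7]\C.FC[CH:2]=[O:8]>>CO[B:3](OC)[O:8][C@H:2](CF)[C@H:7](C)[CH:5]=[CH2:1]`. As drawn, from left to right, this step is an allylboration of an aldehyde.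

Now the bonds, six to keep track of. Two bonds form: C7-C2 joins the methyl-bearing alkene carbon to the carbonyl carbon, and B3-O8 joins boron to the carbonyl oxygen. One bond breaks: C1-B3, which takes the methylene carbon off boron. Three bonds change order: C5-C1 rises to a double bond, C7-C5 drops to a single bond, and O8-C2 drops to a single bond. At the saddle point the reacting atoms B3, C1, C5, C7, C2 and O8 form a ring of six atoms, a chair. New in the product: boron bears O8 in place of C1, C7 bears a vinyl group ending in C1, and C2 and C7 are neighbouring stereocentres, each drawn with a defined configuration.

Both barriers are electronic energies in the gas phase, counted from the complex of the two partners, on geometries from B3LYP-D3(BJ)/def2-SVP. A complex of the two molecules lies 10.4 kcal/mol below them at B3LYP-D3(BJ)/def2-SVP, and the saddle point 2.5 kcal/mol below them: counted from the separated molecules the barrier would be negative, so the barriers here count from the complex. One caution: in a basis of this size each partner borrows the other's basis functions once the two are close, which lowers the complex and the transition state by a few kcal/mol against the separated molecules (basis-set superposition). 7.9 kcal/mol at B3LYP-D3(BJ)/def2-SVP, 10.6 kcal/mol at ωB97M-V/def2-TZVP: this step's barrier moves by +2.7 kcal/mol between the two. The 112 steps of its class computed alike show +3.5 kcal/mol in the median for that change, eight of ten between +2.6 kcal/mol and +4.8 kcal/mol: this step lies inside that span. Add the class's median to a barrier at B3LYP-D3(BJ)/def2-SVP: in eight of ten or more of these steps the sum lay within 1.3 kcal/mol of the barrier at ωB97M-V/def2-TZVP; on a next step of the class allow for as much. This step's own sum, 11.4 kcal/mol, misses its barrier at ωB97M-V/def2-TZVP by 0.8 kcal/mol: within the allowance; with nothing added the two barriers lie 2.7 kcal/mol apart; this step is one of the 112 steps counted.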